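`C/[N+:4]([O-:2])=[CH:5]/C1CC1.FC(F)(F)OC[C:3]#[CH:9]`

On one side, C5 carries a cyclopropyl ring and is doubly bonded to the cationic N4, which bears a methyl group and the anionic O2. On the other side, a triple bond joins C9, which carries a hydrogen, to C3, which carries a methylene group linked through oxygen to a trifluoromethyl group. The step is drawn as `C/[N+:4]([O-:2])=[CH:5]/C1CC1.FC(F)(F)OC[C:3]#[CH:9]>>C[N:4]1[O:2][C:3](COC(F)(F)F)=[CH:9][C@H:5]1C1CC1`. The step drawn here, read from left to right, is a 1,3-dipolar cycloaddition of a nitrone to an alkyne. C5-C9 and O2-C3 form, C3-C9 drops to a double bond, and C5-N4 drops to a single bond. The product holds a five-membered ring.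

The forecaster reasoned that the trifluoromethoxy group stands too far from the triple bond to conjugate. It judged that the alkyne would be only weakly activated. The forecaster expected the cyclopropyl group to raise the occupied orbital of the dipole slightly. It reasoned that the inductive pull of the trifluoromethoxy group would help a little in the same direction. For the overall energy change, two new sigma bonds should replace pi bonding, including the weak second pi bond of the alkyne. The forecaster expected the weak nitrogen-oxygen single bond of the ring to hold back part of that gain. The step should still run strongly downhill.

Here the level is ωB97M-V/def2-TZVP//B3LYP-D3(BJ)/def2-SVP in the gas phase, energies are told in electronic energy and a barrier is measured from the separated molecules, save where something else is named. The calculation yields a barrier of 9.2 kcal/mol at ωB97M-V/def2-TZVP//B3LYP-D3(BJ)/def2-SVP in the gas phase, in electronic energy, above the separated molecules. The blind forecast of 14.0 kcal/mol for the barrier in electronic energy above the separated molecules at ωB97M-V/def2-TZVP//B3LYP-D3(BJ)/def2-SVP in the gas phase proved 4.8 kcal/mol too high.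

The same geometries can then be taken through other levels. With the saddle point and the minima on both sides kept as optimised at B3LYP-D3(BJ)/def2-SVP, the barrier in electronic energy above the separated molecules in the gas phase comes to 4.7 kcal/mol at B3LYP-D3(BJ)/def2-SVP, 11.4 kcal/mol at B3LYP/6-31G(d), 11.0 kcal/mol at M06-2X/def2-TZVP, 3.2 kcal/mol at PBE0-D3(BJ)/def2-SVP and 9.2 kcal/mol at ωB97M-V/def2-TZVP. Three of these values can also be read as shifts from the level of the geometry. Set against B3LYP-D3(BJ)/def2-SVP, B3LYP/6-31G(d)//B3LYP-D3(BJ)/def2-SVP raises the barrier, counted from the separated molecules, by 6.7 kcal/mol; both barriers are in electronic energy in the gas phase. Set against B3LYP-D3(BJ)/def2-SVP, M06-2X/def2-TZVP//B3LYP-D3(BJ)/def2-SVP raises the barrier, counted from the separated molecules, by 6.3 kcal/mol; both barriers are in electronic energy in the gas phase. Set against B3LYP-D3(BJ)/def2-SVP, PBE0-D3(BJ)/def2-SVP//B3LYP-D3(BJ)/def2-SVP lowers the barrier, counted from the separated molecules, by 1.5 kcal/mol; both barriers are in electronic energy in the gas phase.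

Continuum media come next, with acetonitrile taken up first. Going from the gas phase to a conductor-like polarizable continuum model of acetonitrile at B3LYP-D3(BJ)/def2-SVP, in electronic energy, raises the barrier, counted from the separated molecules, by 4.7 kcal/mol. Going from the gas phase to the SMD (solvation model based on density) continuum model of acetonitrile at B3LYP-D3(BJ)/def2-SVP, in electronic energy, raises the barrier, counted from the separated molecules, by 3.7 kcal/mol. Toluene has its own pair of models. Going from the gas phase to a conductor-like polarizable continuum model of toluene at B3LYP-D3(BJ)/def2-SVP, in electronic energy, raises the barrier, counted from the separated molecules, by 2.5 kcal/mol. Going from the gas phase to the SMD (solvation model based on density) continuum model of toluene at B3LYP-D3(BJ)/def2-SVP, in electronic energy, raises the barrier, counted from the separated molecules, by 2.2 kcal/mol.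

The step ends in the five-membered ring. The separated species have a -51.7 kcal/mol reaction energy at ωB97M-V/def2-TZVP//B3LYP-D3(BJ)/def2-SVP in the gas phase, in electronic energy, between the separate, relaxed molecules of the two sides. The blind forecast of -40.0 kcal/mol for the reaction energy in electronic energy between the separate, relaxed molecules of the two sides at ωB97M-V/def2-TZVP//B3LYP-D3(BJ)/def2-SVP in the gas phase proved 11.7 kcal/mol too high. The path has a -43.3 kcal/mol reaction energy at ωB97M-V/def2-TZVP//B3LYP-D3(BJ)/def2-SVP in the gas phase, in electronic energy, between the minima at the two ends of the path. The geometry's own level has a -38.6 kcal/mol reaction energy at B3LYP-D3(BJ)/def2-SVP in the gas phase, in electronic energy, between the minima at the two ends of the path.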